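The question is how high the barrier of this step lies, and how far that number differs from one level of theory to another on one set of geometries.

In `Fc1c(F)c(F)c([N:2]=[N+:4]=[N-:6])c(F)c1F` the azide chain runs N2, N4, N6: N2 bears a phenyl ring with five fluorine atoms, and N6, the terminal atom, bears no substituent. In `Fc1cc(F)cc([C:8]#[N:3])c1` C8 of the cyano group bears a phenyl ring with two fluorine atoms, both meta to C8, and N3, the terminal atom, bears no substituent. The whole step, with these labels, is `Fc1c(F)c(F)c([N:2]=[N+:4]=[N-:6])c(F)c1F.Fc1cc(F)cc([C:8]#[N:3])c1>>Fc1cc(F)cc(-[c:8]2[n:2](-c3c(F)c(F)c(F)c(F)c3F)[n:4][n:6][n:3]2)c1`. Two bonds form, N2-C8 and N6-N3. N4 stays bonded to N2 and N6, and C8 stays bonded to N3, so a ring closes. The product holds a ring of five atoms, four of them nitrogen and one carbon. As drawn, from left to right, this step is a 1,3-dipolar cycloaddition of an organic azide to a cyano group.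

The level is B3LYP-D3(BJ)/def2-SVP in the gas phase, the energies are given in electronic energy and a barrier is counted from the separated molecules, unless something else is named. The saddle point and the minima on both sides were optimised at this level, and each other level named below is a single point on those geometries. This leaves three questions open. How high is the barrier at the geometry's own level? What does each single point give? How far does each stand from the geometry's own value?

The calculation finds a 19.5 kcal/mol barrier above the separated molecules, in electronic energy at B3LYP-D3(BJ)/def2-SVP in the gas phase. The first single point gives a 28.3 kcal/mol barrier above the separated molecules, in electronic energy at B3LYP/def2-SVP//B3LYP-D3(BJ)/def2-SVP in the gas phase. Next in line comes an 18.3 kcal/mol barrier above the separated molecules, in electronic energy at B3LYP-D3(BJ)/6-31G(d)//B3LYP-D3(BJ)/def2-SVP in the gas phase. A third single point yields an 18.8 kcal/mol barrier above the separated molecules, in electronic energy at PBE0-D3(BJ)/def2-SVP//B3LYP-D3(BJ)/def2-SVP in the gas phase. The fourth brings a 28.2 kcal/mol barrier above the separated molecules, in electronic energy at M06-2X/def2-TZVP//B3LYP-D3(BJ)/def2-SVP in the gas phase. The fifth ends the series with a 23.6 kcal/mol barrier above the separated molecules, in electronic energy at ωB97M-V/def2-TZVP//B3LYP-D3(BJ)/def2-SVP in the gas phase.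

Now the two ends of the step, the separate azide and cyano compounds on one side and the ring product on the other. The series opens with a reaction energy that comes to -27.9 kcal/mol between the separate, relaxed molecules of the two sides, in electronic energy at B3LYP-D3(BJ)/def2-SVP in the gas phase. The first single point gives a reaction energy that comes to -19.7 kcal/mol between the separate, relaxed molecules of the two sides, in electronic energy at B3LYP/def2-SVP//B3LYP-D3(BJ)/def2-SVP in the gas phase. The second yields a reaction energy that comes to -29.1 kcal/mol between the separate, relaxed molecules of the two sides, in electronic energy at B3LYP-D3(BJ)/6-31G(d)//B3LYP-D3(BJ)/def2-SVP in the gas phase. The third brings a reaction energy that comes to -36.9 kcal/mol between the separate, relaxed molecules of the two sides, in electronic energy at PBE0-D3(BJ)/def2-SVP//B3LYP-D3(BJ)/def2-SVP in the gas phase. For the fourth there stands a reaction energy that comes to -25.2 kcal/mol between the separate, relaxed molecules of the two sides, in electronic energy at M06-2X/def2-TZVP//B3LYP-D3(BJ)/def2-SVP in the gas phase. The fifth closes with a reaction energy that comes to -30.1 kcal/mol between the separate, relaxed molecules of the two sides, in electronic energy at ωB97M-V/def2-TZVP//B3LYP-D3(BJ)/def2-SVP in the gas phase.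

That leaves the distance of each barrier from the geometry's own value, taken in the same order. For the first single point, going from B3LYP-D3(BJ)/def2-SVP to B3LYP/def2-SVP//B3LYP-D3(BJ)/def2-SVP, in electronic energy in the gas phase, raises the barrier, counted from the separated molecules, by 8.8 kcal/mol. For the second, going from B3LYP-D3(BJ)/def2-SVP to B3LYP-D3(BJ)/6-31G(d)//B3LYP-D3(BJ)/def2-SVP, in electronic energy in the gas phase, lowers the barrier, counted from the separated molecules, by 1.2 kcal/mol. For the third, going from B3LYP-D3(BJ)/def2-SVP to PBE0-D3(BJ)/def2-SVP//B3LYP-D3(BJ)/def2-SVP, in electronic energy in the gas phase, moves the barrier, counted from the separated molecules, by 0.7 kcal/mol: the two values count as about the same. For the fourth, going from B3LYP-D3(BJ)/def2-SVP to M06-2X/def2-TZVP//B3LYP-D3(BJ)/def2-SVP, in electronic energy in the gas phase, raises the barrier, counted from the separated molecules, by 8.7 kcal/mol. For the fifth, going from B3LYP-D3(BJ)/def2-SVP to ωB97M-V/def2-TZVP//B3LYP-D3(BJ)/def2-SVP, in electronic energy in the gas phase, raises the barrier, counted from the separated molecules, by 4.1 kcal/mol.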